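`CCO[C:7](=[O:3])[C@H:4](C)[Si:2](C)(C)C`

C4 of the ester `CCO[C:7](=[O:3])[C@H:4](C)[Si:2](C)(C)C` carries a methyl group, a hydrogen and a trimethylsilyl group bonded through Si2, and it stands next to the carbonyl carbon C7. C7 bears the carbonyl oxygen O3 and an ethoxy group, so only C4 and C7 lie between Si2 and O3. The reaction `CCO[C:7](=[O:3])[C@H:4](C)[Si:2](C)(C)C>>CCO/[C:7]([O:3][Si:2](C)(C)C)=[CH:4]\C` moves the silyl group from carbon to oxygen. Si2-O3 forms and Si2-C4 breaks in the same step. C4-C7 rises to a double bond, and C7-O3 drops to a single bond. These bond changes can end in two alkenes, and the two paths go by their names. The E-alkene path leads to `C/[CH:4]=[C:7](\OCC)[O:3][Si:2](C)(C)C`, and the Z-alkene path leads to `C/[CH:4]=[C:7](/OCC)[O:3][Si:2](C)(C)C`. In the E-alkene the methyl on C4 stands on the side of the ethoxy group, and in the Z-alkene it stands on the side of the silyloxy group.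

From the structures one would expect the silyl group to sit out of the plane of the incipient alkene during the migration, and its methyl groups would sweep over the region near C4. The forecaster reasoned that a methyl on C4 pointing toward the O3 side would be pushed into that occupied space, and that a methyl pointing toward the ethoxy side would meet only the in-plane oxygen. The forecaster assumed that the ethyl of the ester would point toward O3 and away from that methyl. The forecaster expected that the E-alkene path would have the lower barrier, and that a single methyl against the silyl group would give a clear separation between the two.

Unless something else is named, an energy here is an electronic energy at ωB97M-V/def2-TZVP on geometries from B3LYP-D3(BJ)/def2-SVP in the gas phase, and a barrier is counted from the reactant at its lowest located minimum. The blind forecast that the E-alkene path would have the lower barrier holds: the barrier in electronic energy above the reactant at its lowest located minimum at ωB97M-V/def2-TZVP//B3LYP-D3(BJ)/def2-SVP in the gas phase on the Z-alkene path, 39.5 kcal/mol, is higher than that on the E-alkene path, 34.6 kcal/mol. On the size of the separation, the blind forecast of 1.5 kcal/mol for the gap by which the E-alkene path would lie below the other, both barriers taken in electronic energy above the reactant at its lowest located minimum at ωB97M-V/def2-TZVP//B3LYP-D3(BJ)/def2-SVP in the gas phase, came out 3.4 kcal/mol too small.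

The two saddle points come next, with the bonds to Si2 in view. Bond orders are Wiberg bond orders in the IAO basis, at B3LYP-D3(BJ)/def2-SVP. The E-alkene saddle point shows 1.95 Å for Si2-O3 and 2.34 Å for Si2-C4 at the E-alkene transition state, and at the E-alkene transition state, Si2-C4 and Si2-O3 are about equally far along. The Z-alkene saddle point shows 1.96 Å for Si2-O3 and 2.38 Å for Si2-C4 at the Z-alkene transition state. The transition state is central in both paths.

The E-alkene path is favoured over the Z-alkene path, of the paths computed. In numbers, the barrier in electronic energy above the reactant at its lowest located minimum at ωB97M-V/def2-TZVP//B3LYP-D3(BJ)/def2-SVP in the gas phase of the E-alkene path lies 4.9 kcal/mol below that of the Z-alkene path. With the two saddle points set side by side, Si2-C4 at the Z-alkene transition state, 2.38 Å, is longer than that bond at the E-alkene transition state, 2.34 Å. Across the other measures at the saddle point, the two paths are about the same in the Si2-O3 distance, the share of its change in bond order that Si2-O3 has made and the share of its change in bond order that Si2-C4 has made, all at the transition state. Turning from the saddle points to the separated products, the reaction energy in electronic energy between the separate, relaxed molecules of the two sides at ωB97M-V/def2-TZVP//B3LYP-D3(BJ)/def2-SVP in the gas phase on the E-alkene path, 4.8 kcal/mol, is higher than that on the Z-alkene path, 1.9 kcal/mol. One other pair of barriers remains: the barrier in electronic energy above the reactant at its lowest located minimum at B3LYP-D3(BJ)/def2-SVP in the gas phase on the E-alkene path, 37.9 kcal/mol, is lower than that on the Z-alkene path, 43.0 kcal/mol.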